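`CO/[CH:4]=[CH:3]/[CH:6]=[CH2:9].C/[CH:1]=[CH:2]/C#N`

Six atoms form the ring in which the bonds change: C9, C6, C3 and C4 of the diene `[CH2:9]=[CH:6]/[CH:3]=[CH:4]/OC`, and C1 and C2 of its partner. Two new bonds join the molecules, C9-C1 and C4-C2. Inside the ring, C6-C3 rises to a double bond, while C9-C6, C3-C4 and C1-C2 each drop to a single bond. The diene carries a methoxy group on C4, and the partner carries a methyl group on C1.

Two reactions are set side by side in this case. In one the partner is `C/[CH:1]=[CH:2]/C#N`, with a cyano group on C2; in the other it is `C/[CH:1]=[CH:2]/C=O`, with a formyl group on the same atom. They differ in this group and in nothing else. The group stands directly on a reacting atom, one that gains a bond in the step. What does the exchange do to the barrier? What happens at C4-C2, the new bond at the atom that bears the group? And what happens at C9-C1, the other new bond?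

Throughout, energies are given in electronic energy at ωB97M-V/def2-TZVP//B3LYP-D3(BJ)/def2-SVP in the gas phase, unless something else is named, and a barrier is counted from the separated molecules. The members are compared by their endo transition states, and the exo ones are left out. For the exchange of the two groups, from the formyl member to the cyano member the barrier in electronic energy above the separated molecules at ωB97M-V/def2-TZVP//B3LYP-D3(BJ)/def2-SVP in the gas phase goes up by 2.5 kcal/mol, from 17.4 kcal/mol to 19.9 kcal/mol.

Now to the transition states of the two members. For the account of how far each bond has come, the bond orders are of Wiberg's kind, in the IAO basis, at B3LYP-D3(BJ)/def2-SVP. The bond to ask about next is C4-C2, at the atom that bears the group. In the optimised structures, C4-C2 at the transition state of the formyl member, 2.67 Å, is longer than that bond at the transition state of the cyano member, 2.47 Å. As for the share of its change, the share of its change in bond order that C4-C2 has made at the transition state of the formyl member, 16%, is smaller than that at the transition state of the cyano member, 25%.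

Then comes C9-C1, at the atom that bears the methyl group. For this bond, C9-C1 at the transition state of the cyano member, 2.04 Å, is longer than that bond at the transition state of the formyl member, 2.00 Å, and the share of its change in bond order that C9-C1 has made at the transition state of the formyl member, 50%, and that at the transition state of the cyano member, 49%, are about the same.

Within each member, which of the two new bonds has come further? At the transition state of the cyano member, C9-C1 is further along than C4-C2, and C9-C1 is further along than C4-C2 at the transition state of the formyl member. And where on the path do the two saddle points stand? In the calculation, the transition state is early in both members.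

Where does the step end? The rings formed are `CO[C@@H]1C=CC[C@@H](C)[C@@H]1C#N` from the cyano member and `CO[C@H]1C=CC[C@H](C)[C@H]1C=O` from the formyl member. Between the two sides of the step, the reaction energy in electronic energy between the separate, relaxed molecules of the two sides at ωB97M-V/def2-TZVP//B3LYP-D3(BJ)/def2-SVP in the gas phase for the cyano member, -40.0 kcal/mol, is lower than that for the formyl member, -36.5 kcal/mol. For comparison, the barrier in electronic energy above the separated molecules at B3LYP-D3(BJ)/def2-SVP in the gas phase for the formyl member, 10.4 kcal/mol, is lower than that for the cyano member, 13.3 kcal/mol.

And the C4-C2 distance at the transition state?

In this pair the lower barrier in electronic energy above the separated molecules at ωB97M-V/def2-TZVP//B3LYP-D3(BJ)/def2-SVP in the gas phase goes with the longer C4-C2 distance at the transition state.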